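Two bonds have to be made and one broken in `[CH:7]#[CH:6].CC(C)C[S:3][OH:2]>>CC(C)C[S@@:3]([CH:6]=[CH2:7])=[O:2]`: C7-H2 forms, C6-S3 forms, and O2-H2 breaks. H2 leaves O2 and arrives on C7, while S3 takes up C6 at the other end of the alkyne. C7 then carries two hydrogens and C6 carries one. C7-C6 is drawn triple on the left and double on the right, and the sulfur-oxygen bond is drawn single on the left and double on the right. The branched alkyl chain on S3 is drawn alike on both sides.

As drawn, from left to right, this step is a syn addition of a sulfenic acid to an alkyne over five centres, giving the vinyl sulfoxide.

Three things stay open. How high is the saddle point between these two ends? How far does that height depend on the method applied to the same geometries? What happens to it once a continuum surrounds the molecules?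

Any height needs a convention, and one stands behind the energies from here on. The setting, unless another is named: electronic energy, ωB97M-V/def2-TZVP//B3LYP-D3(BJ)/def2-SVP, the gas phase, with a barrier measured from the separated molecules. For the saddle point of this step the calculation finds a barrier of 13.2 kcal/mol in electronic energy above the separated molecules at ωB97M-V/def2-TZVP//B3LYP-D3(BJ)/def2-SVP in the gas phase.

That settles one height by one method. Now keep the saddle point and the minima where they are and change only the method: what does each one give? The barrier in electronic energy above the separated molecules in the gas phase, always with the saddle point and the minima on both sides as optimised at B3LYP-D3(BJ)/def2-SVP, comes to 7.6 kcal/mol at B3LYP-D3(BJ)/def2-SVP, 13.4 kcal/mol at M06-2X/def2-TZVP, 4.8 kcal/mol at PBE0-D3(BJ)/def2-SVP, 12.8 kcal/mol at ωB97X-D/def2-TZVP and 13.2 kcal/mol at ωB97M-V/def2-TZVP.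

That makes five values for one saddle point. How does each stand against the level on which the geometries were optimised? To begin with, set against B3LYP-D3(BJ)/def2-SVP, M06-2X/def2-TZVP//B3LYP-D3(BJ)/def2-SVP raises the barrier, counted from the separated molecules, by 5.8 kcal/mol; both barriers are in electronic energy in the gas phase. Next, set against B3LYP-D3(BJ)/def2-SVP, ωB97X-D/def2-TZVP//B3LYP-D3(BJ)/def2-SVP raises the barrier, counted from the separated molecules, by 5.2 kcal/mol; both barriers are in electronic energy in the gas phase. In the remaining case, set against B3LYP-D3(BJ)/def2-SVP, PBE0-D3(BJ)/def2-SVP//B3LYP-D3(BJ)/def2-SVP lowers the barrier, counted from the separated molecules, by 2.8 kcal/mol; both barriers are in electronic energy in the gas phase.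

What remains is the surrounding continuum, with the method held at the level of the geometries. Two solvents and two continuum models make four cases. For the first solvent, going from the gas phase to a conductor-like polarizable continuum model of acetonitrile at B3LYP-D3(BJ)/def2-SVP, in electronic energy, raises the barrier, counted from the separated molecules, by 3.2 kcal/mol. With the other model, going from the gas phase to the SMD (solvation model based on density) continuum model of acetonitrile at B3LYP-D3(BJ)/def2-SVP, in electronic energy, raises the barrier, counted from the separated molecules, by 2.5 kcal/mol. Turning to the second solvent, going from the gas phase to a conductor-like polarizable continuum model of toluene at B3LYP-D3(BJ)/def2-SVP, in electronic energy, raises the barrier, counted from the separated molecules, by 1.9 kcal/mol. With the other model again, going from the gas phase to the SMD (solvation model based on density) continuum model of toluene at B3LYP-D3(BJ)/def2-SVP, in electronic energy, moves the barrier, counted from the separated molecules, by 1.0 kcal/mol: the two values count as about the same.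

Where does the step lead, once the vinyl sulfoxide has formed? The path ends with a -21.0 kcal/mol reaction energy in electronic energy between the minima at the two ends of the path at B3LYP-D3(BJ)/def2-SVP in the gas phase. It also ends with a -27.3 kcal/mol reaction energy in electronic energy between the minima at the two ends of the path at ωB97M-V/def2-TZVP//B3LYP-D3(BJ)/def2-SVP in the gas phase.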